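The ring of atoms in which the bonds change at the transition state of `C/[CH:9]=[CH:1]/[CH2:4][O:3]/[CH:2]=[CH:5]\CC#N>>C[C@H:9]([CH:1]=[CH2:4])[C@H:5](CC#N)[CH:2]=[O:3]` has six members, C9, C1, C4, O3, C2 and C5, and the shape of a boat. Reactant and product are both open chains, so this ring belongs to the saddle point alone. In the reactant these atoms lie along one chain. C9 carries the methyl group and is doubly bonded to C1; C1 is joined to the methylene carbon C4; C4 is joined to the ether oxygen O3; O3 is joined to C2; and C2 is doubly bonded to C5, which carries the cyanomethyl group. This is an allyl vinyl ether, the substrate of a Claisen rearrangement: an allyl unit and a vinyl unit share the oxygen O3. As drawn, the double bond between C9 and C1 is trans, with the methyl group opposite C4, and the double bond between C2 and C5 is cis, with O3 and the cyanomethyl group on one side.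

The two ends of the chain, C9 and C5, are the atoms that become connected: C5-C9 forms. The bond that is lost lies in the middle of the chain, at the oxygen: O3-C4 breaks. Each double bond shifts by one position. C1-C9 drops to a single bond and C4-C1 rises to a double bond, which leaves a vinyl group on C9. On the other side, C5-C2 drops to a single bond and C2-O3 rises to a double bond, which turns C2 into the carbon of a formyl group. The product is an aldehyde in which C9 and C5 are neighbouring stereocentres, each drawn with a defined configuration: C9 bears the methyl and vinyl groups, C5 the formyl and cyanomethyl groups. In bond terms, a carbon-oxygen single bond and a carbon-carbon double bond give way to a carbon-carbon single bond and a carbon-oxygen double bond. The methyl and cyano groups stand outside the reacting atoms, and no bond of theirs changes.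

Energies are electronic, at B3LYP-D3(BJ)/def2-SVP; the barrier is counted from the minimum at the reactant end of the path; each number in a solvent rests on single points at the gas-phase geometries and is set against the gas phase; 0.5 kcal/mol or less counts as about the same. The calculation gives this step a barrier of 29.7 kcal/mol in the gas phase. With the conductor-like model, acetonitrile lowers the barrier by 1.2 kcal/mol; toluene lowers it by 0.7 kcal/mol. With SMD, acetonitrile lowers the barrier by 0.4 kcal/mol; toluene leaves it unchanged to the tenth of a kcal/mol: both count as about the same as in the gas phase. The two continuum models part most for acetonitrile: SMD gives a barrier 0.8 kcal/mol higher than the conductor-like model. The charges are IAO charges. The labelled atoms are C9, C1, C4, O3, C2 and C5 as drawn, the chain from the carbon bearing the methyl group to the carbon bearing the cyanomethyl group; at them C5-C9 forms, O3-C4 breaks, C2-O3 and C4-C1 rise to a double bond, and C5-C2 and C1-C9 drop to a single bond. At the transition state the labelled atoms bear 0.22 e more charge, signs aside, than at the reactant end of the path. Of every 100 steps computed alike whose labelled atoms bear over 0.10 e more charge, signs aside, at the transition state, acetonitrile in the conductor-like model lowers the barrier in 71, leaves it about the same in 20 and raises it in 9: this step is one of the 71 with the lower barrier; in SMD acetonitrile leaves this step's barrier about the same.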